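Student: Which bonds change when this sulfenic acid meets ethyne, and what sits on the reacting atoms?

Tutor: Start with the atoms themselves in `[CH:8]#[CH:7].CC(C)C[S:4][OH:5]>>CC(C)C[S@@:4]([CH:7]=[CH2:8])=[O:5]`. In `CC(C)C[S:4][OH:5]`, S4 carries an isobutyl group through its methylene carbon and is bonded to O5, and O5 carries H5. In `[CH:8]#[CH:7]`, C7 and C8 each carry one hydrogen. As drawn, from left to right, this step is a syn addition of a sulfenic acid to an alkyne over five centres, giving the vinyl sulfoxide. H5 passes from O5 to C8: O5-H5 breaks and C8-H5 forms. C7-S4 forms at the other end of the alkyne. C8-C7, drawn triple on the left, is drawn double on the right. The sulfur-oxygen bond, single in the acid, is drawn double in `[CH2:8]=[CH:7][S@@:4](=[O:5])CC(C)C`. There S4 bears the isobutyl group, O5 and C7, and is drawn with a defined configuration. C7 keeps one hydrogen beside S4, and C8 ends with two hydrogens.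

A barrier is counted from the separated molecules; the level is B3LYP-D3(BJ)/def2-SVP throughout, and the kind of energy is electronic; the structures are the gas-phase ones throughout, and a solvent model is laid on them in single-point calculations. This step's barrier is 7.6 kcal/mol in the gas phase and 9.5 kcal/mol in a conductor-like polarizable continuum model of toluene: a change of +1.9 kcal/mol. With 338 steps of this class counted, the median of the shifts is +1.8 kcal/mol, and +1.4 kcal/mol to +2.1 kcal/mol is the span of eight in ten; this step belongs to those counted and lies within that span. Where a further step of this class comes in, the barrier in the conductor-like model of toluene is estimated as the one in the gas phase plus 1.8 kcal/mol; that estimate has a margin of 0.4 kcal/mol, the farthest that the span runs from its median; the margin speaks of the shift alone and leaves open whether the continuum model is right. For the step at hand, 7.6 kcal/mol plus 1.8 kcal/mol gives 9.4 kcal/mol; in the conductor-like model of toluene the calculation finds 9.5 kcal/mol, so that 0.1 kcal/mol lies between the two, inside the margin; the barrier in the gas phase, left as it is, lies 1.9 kcal/mol from the value computed in the conductor-like model of toluene.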